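`C[C@:3]1(c2cccc(C#N)c2)[CH:9]=[CH:8][O:7]1>>C/[C:3](c1cccc(C#N)c1)=[CH:9]/[CH:8]=[O:7]`

`C[C@@:3]1(c2c(F)c(F)c(F)c(F)c2F)[CH:9]=[CH:8][O:7]1>>C/[C:3](c1c(F)c(F)c(F)c(F)c1F)=[CH:9]/[CH:8]=[O:7]`

As drawn, from left to right, either reaction is a four-electron ring opening of a 2H-oxete.

The two structures differ in a single group, the aryl group on C3: a phenyl ring with one cyano group meta to its point of attachment in the 3-cyanophenyl member, and a phenyl ring with five fluorine atoms on all its free positions in the pentafluorophenyl member. Each reactant contains a four-membered ring made of one oxygen and three carbons. In that ring O7 is bonded to C3 and to C8, C8 and C9 share the double bond, and C9 is bonded to C3. C3 is the saturated ring carbon and bears a methyl group beside the aryl group, while C8 and C9 carry one hydrogen each.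

In both reactions one bond breaks, O7-C3, and the ring opens. O7-C8 rises to a double bond, C9-C3 rises to a double bond, and C8-C9 drops to a single bond. The varied group stands directly on C3, an atom of the bond that breaks; the cyano group and the fluorine atoms lie further off, on the ring of that group. Each product is an open-chain aldehyde with O7 as its carbonyl oxygen, and C3 keeps the methyl group and the aryl group of its member as substituents on an alkene carbon.

A gap is called only where it is larger than 1.0 kcal/mol; every barrier below is computed at B3LYP-D3(BJ)/def2-SVP in the gas phase; no structure is optimised anew for the other kind of energy: geometries and harmonic frequencies are those of B3LYP-D3(BJ)/def2-SVP; both members' barriers are counted from the reactant at its lowest located minimum; a zero-point-corrected energy holds the electronic energy and the zero-point energy of the harmonic vibrations.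

For the 3-cyanophenyl member the barrier in electronic energy is 22.3 kcal/mol, for the pentafluorophenyl member it is 23.9 kcal/mol, a gap of 1.6 kcal/mol with the 3-cyanophenyl member as the lower.

The 3-cyanophenyl member's barrier stands at 20.5 kcal/mol and the pentafluorophenyl member's at 22.0 kcal/mol in the zero-point-corrected energy: the two lie 1.5 kcal/mol apart, and the 3-cyanophenyl member has the lower barrier.

Between electronic energy and the zero-point-corrected energy the two barriers move by -1.8 kcal/mol (the 3-cyanophenyl member) and -1.9 kcal/mol (the pentafluorophenyl member): the gap (the pentafluorophenyl member's barrier less the 3-cyanophenyl member's) goes from +1.6 kcal/mol to +1.5 kcal/mol and so moves by 0.1 kcal/mol.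

For the 368 pairs counted in this class, which 264 reactions make up, barriers move by 1.8 kcal/mol in the median, gaps by 0.1 kcal/mol, each taken without its sign; in eight of ten pairs the gap moves by 0.3 kcal/mol at most; 296 of the pairs have a gap that is called in electronic energy: in the zero-point-corrected energy the order is kept in 291 of these, turned round in none and too close to call in 5; this pair is among those counted.

Where a further pair of the class comes in, the gap in the zero-point-corrected energy is usually found within 0.3 kcal/mol of the gap in electronic energy; a barrier by itself moves by 1.8 kcal/mol in the median, at least twice as far as a gap (0.1 kcal/mol); what is counted is how the change of the kind of energy carries through a pair, not the error of the harmonic treatment.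

Here the gap moves by 0.1 kcal/mol and so lies within the 0.3 kcal/mol that eight of ten keep; the order of the two holds, with the 3-cyanophenyl member the lower in electronic energy as in the zero-point-corrected energy.

How often such an estimate holds was counted on some computed cases of the class; for further cases it may hold less often.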